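Take this reaction as drawn, `C[C:1](=O)[NH:2][C@@H:9](C)[O:5]O>>[H]/[N:2]=[CH:9]\C.C[C:1](=O)[O:5]O`, and read the groups at its reacting atoms. What sits on C1? It is a carbonyl carbon, with a doubly bonded oxygen and a methyl group on it. Next to it stands N2, an amide nitrogen that bears one hydrogen and links C1 to C9. And C9? You see a stereocentre carrying a hydrogen, a methyl group, N2 and O5. O5 is the inner oxygen of a hydroperoxy group, whose outer oxygen bears a hydrogen. You are looking at an acetamide with a hydroperoxyethyl group on its nitrogen. Its class: steps of two public data sets, computed anew, in which bonds between the same elements form, break and change their order in the same pattern.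

Now, what must change? Compare the two sides of the arrow, atom by atom. The C9-O5 bond breaks and the C1-O5 bond forms. The N2-C1 bond breaks in the same step. The C9-N2 bond rises to a double bond. That makes two bonds that break and one that forms, and the oxygen-oxygen bond of the hydroperoxy group stays in place. Where do the atoms stand at the saddle point? There C1, N2, C9 and O5 form a ring of four atoms.

What comes apart at the end? Two molecules. One is peracetic acid, where the acetyl carbon C1 now bears O5 in place of nitrogen. The other is an imine, where C9 bears its hydrogen and its methyl group, N2 bears one hydrogen, and the new double bond joins the two.

Gas phase, electronic energies, barriers from the minimum at the reactant end of the path; the geometries come from B3LYP-D3(BJ)/def2-SVP. -2.9 kcal/mol: by so much this step's barrier moves from M06-2X/def2-TZVP, 60.2 kcal/mol, to ωB97M-V/def2-TZVP, 57.3 kcal/mol. Its class, 143 steps computed alike, has a median of -3.2 kcal/mol for that change, with eight of ten from -3.8 kcal/mol to -2.0 kcal/mol: this step lies inside that span. What to allow for on a next step of this class computed alike: 1.2 kcal/mol around the barrier at M06-2X/def2-TZVP with the class's median added, as in eight of ten or more of these steps. This step's own sum, 57.0 kcal/mol, misses its barrier at ωB97M-V/def2-TZVP by 0.3 kcal/mol: within the allowance; with nothing added the two barriers lie 2.9 kcal/mol apart; this step is itself among the 143 steps counted.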